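The structures of `C=C/[CH:7]=[N+:9](/C)[CH2-:8].CC(C)[C:2]#[CH:4]>>C=C[C@H:7]1[N:9](C)[CH2:8][CH:4]=[C:2]1C(C)C` carry their substituents at or beside the reacting atoms: a vinyl group sits on C7, a methyl group sits on N9 between C7 and C8, and an isopropyl group sits on C2 of the alkyne, whose other end, C4, bears a hydrogen. C8 is a methylene end with the formal negative charge, and N9 has the formal positive charge. Two bonds form, C7-C2 and C8-C4, and a ring of five atoms closes with a double bond between C2 and C4. C7-N9, drawn double, drops to a single bond.

As drawn, from left to right, this step is a 1,3-dipolar cycloaddition of an azomethine ylide to an alkyne.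

The forecaster reasoned that an alkyne with a lone alkyl group would offer no strong electronic match to the dipole. It reasoned that the intrinsic reactivity of the ylide would govern the barrier. The vinyl group on C7 should temper that reactivity, since its conjugation would be partly given up in forming the C7-C2 bond. Placing the isopropyl-bearing C2 next to the vinyl-bearing C7 should also cost energy. For the reaction energy, the forecaster reasoned that two pi bonds would be traded for two new single bonds. It expected the ylide to lose its separated charges as well, and the triple bond should give way to an ordinary ring double bond.

The setting, unless another is named: electronic energy, ωB97M-V/def2-TZVP//B3LYP-D3(BJ)/def2-SVP, the gas phase, with a barrier measured from the separated molecules.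

On this footing the step has a barrier of 1.3 kcal/mol above the separated molecules, in electronic energy at ωB97M-V/def2-TZVP//B3LYP-D3(BJ)/def2-SVP in the gas phase. The blind forecast of 16.0 kcal/mol for the barrier in electronic energy above the separated molecules at ωB97M-V/def2-TZVP//B3LYP-D3(BJ)/def2-SVP in the gas phase turned out 14.7 kcal/mol too high. The same saddle point, seen from its other starting point, carries a barrier of 7.1 kcal/mol above the complex of the two partners, in electronic energy at ωB97M-V/def2-TZVP//B3LYP-D3(BJ)/def2-SVP in the gas phase.

The saddle point is one geometry, yet its barrier can be quoted in several kinds of energy. The first correction brings a barrier of 2.7 kcal/mol above the separated molecules, in electronic energy with zero-point energy at ωB97M-V/def2-TZVP//B3LYP-D3(BJ)/def2-SVP in the gas phase. Passing to enthalpy, the step has a barrier of 2.1 kcal/mol above the separated molecules, in enthalpy at ωB97M-V/def2-TZVP//B3LYP-D3(BJ)/def2-SVP in the gas phase. The next kind of energy gives a barrier of 15.6 kcal/mol above the separated molecules, in free energy (harmonic, 1 atm) at ωB97M-V/def2-TZVP//B3LYP-D3(BJ)/def2-SVP in the gas phase. At B3LYP-D3(BJ)/def2-SVP in the gas phase, free energy (harmonic, 1 atm) in place of electronic energy raises the barrier, counted from the separated molecules, by 14.3 kcal/mol.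

The treatment of low modes after Grimme gives each vibration an entropy between that of a harmonic oscillator and that of a free rotor, the softer the vibration the closer to the rotor, while zero-point energy and enthalpy stay harmonic. That treatment yields a barrier of 16.1 kcal/mol above the separated molecules, in free energy (low modes after Grimme, 1 atm) at ωB97M-V/def2-TZVP//B3LYP-D3(BJ)/def2-SVP in the gas phase. A change of standard state leads to a barrier of 13.7 kcal/mol above the separated molecules, in free energy (harmonic, 1 M) at ωB97M-V/def2-TZVP//B3LYP-D3(BJ)/def2-SVP in the gas phase. The same change, made within the low-mode treatment, leads to a barrier of 14.2 kcal/mol above the separated molecules, in free energy (low modes after Grimme, 1 M) at ωB97M-V/def2-TZVP//B3LYP-D3(BJ)/def2-SVP in the gas phase.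

Where the step leads comes last. The path ends with a reaction energy of -76.5 kcal/mol between the minima at the two ends of the path, in electronic energy at ωB97M-V/def2-TZVP//B3LYP-D3(BJ)/def2-SVP in the gas phase. The geometry level has a reaction energy of -70.5 kcal/mol between the minima at the two ends of the path, in electronic energy at B3LYP-D3(BJ)/def2-SVP in the gas phase. The two sides show a reaction energy of -82.4 kcal/mol between the separate, relaxed molecules of the two sides, in electronic energy at ωB97M-V/def2-TZVP//B3LYP-D3(BJ)/def2-SVP in the gas phase. The blind forecast of -62.0 kcal/mol for the reaction energy in electronic energy between the separate, relaxed molecules of the two sides at ωB97M-V/def2-TZVP//B3LYP-D3(BJ)/def2-SVP in the gas phase turned out 20.4 kcal/mol too high.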